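The trimethylsilyl member: `C[Si](C)(C)[C@H:4]1[CH:3]=[CH:2][O:8]1>>C[Si](C)(C)/[CH:4]=[CH:3]/[CH:2]=[O:8]`. The bromo member: `Br[C@H:4]1[CH:3]=[CH:2][O:8]1>>Br/[CH:4]=[CH:3]/[CH:2]=[O:8]`.

Taken from left to right as drawn, the one reaction is a four-electron ring opening of a 2H-oxete and so is the other.

One change separates the two structures: the trimethylsilyl member has a trimethylsilyl group where the bromo member has a bromine atom. On the left-hand side, both members have a four-membered ring of one oxygen and three carbons, with a carbon-carbon double bond inside it. Going round that ring, O8 is joined to C2 and C4, C2 is double-bonded to C3, and C3 is joined to C4. On the right-hand side, both members are an open-chain unsaturated aldehyde running from C4 through C3 and C2 to O8. O8-C4 breaks and the ring is gone. C3-C4 rises to a double bond, O8-C2 rises to a double bond, and C2-C3 drops to a single bond. The changed group sits directly on C4, an atom whose bonds change, on both sides: in the ring, C4 also holds O8; in the chain, C4 is the terminal alkene carbon.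

Gas phase and electronic energy are common to the four reaction energies; structures are not part of the comparison: reactants and products are those optimised at B3LYP-D3(BJ)/def2-SVP for both levels; right-hand side less left-hand side, taken between the reactant and the product, each at its lowest located minimum: that is either member's reaction energy; two reaction energies within 1.0 kcal/mol of each other are too close to call; otherwise the more negative one is named as the lower.

At B3LYP/def2-SVP the reaction energy of the trimethylsilyl member is -31.1 kcal/mol and that of the bromo member -29.7 kcal/mol: a difference of 1.4 kcal/mol, and the trimethylsilyl member lies lower.

Taken at B3LYP-D3(BJ)/def2-SVP, the reaction energy is -30.5 kcal/mol in the trimethylsilyl member's case and -29.7 kcal/mol in the bromo member's; the two differ by 0.8 kcal/mol: too close to call.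

The bromo member's reaction energy less the trimethylsilyl member's equals the energy of an exchange on paper, in which the bromo member's reaction runs forwards and the trimethylsilyl member's backwards.

The step from B3LYP/def2-SVP to B3LYP-D3(BJ)/def2-SVP changes the reaction energy of the trimethylsilyl member by +0.6 kcal/mol and that of the bromo member by 0.0 kcal/mol: the difference goes from +1.4 kcal/mol to +0.8 kcal/mol, a change of 0.6 kcal/mol.

The count for this class covers 368 pairs built from 264 reactions: a pair's difference changes by a median of 0.3 kcal/mol, against 0.6 kcal/mol for a reaction energy alone, both as sizes; in eight pairs out of ten the change is 0.6 kcal/mol or less; a lower member can be named at B3LYP/def2-SVP in 310 pairs: at B3LYP-D3(BJ)/def2-SVP the same member is lower in 297, the other in none, and the call is too close in 13; that count includes this pair.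

If a further pair from the class is to be judged, carry the difference at B3LYP/def2-SVP over unchanged; eight times out of ten the difference at B3LYP-D3(BJ)/def2-SVP lies within 0.6 kcal/mol of that; the lower member stays the lower in 297 of 310 pairs that can be ranked; for a single reaction energy the median shift is 0.6 kcal/mol, two times the difference's 0.3 kcal/mol or more; agreement between the two settings is counted; the accuracy of either level is a separate matter.

This pair: a change of 0.6 kcal/mol in the difference, within the 0.6 kcal/mol that covers eight pairs in ten; the ranking that can be given at B3LYP/def2-SVP, with the trimethylsilyl member lower, is too close to call at B3LYP-D3(BJ)/def2-SVP.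

How often such an estimate holds was counted on some computed cases of the class; for further cases it may hold less often.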